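Which bonds have to be made and broken in `CC(C)(C)OC[C:3]#[CH:7].C1CO[BH:6]O1>>CC(C)(C)OC[C:3](=[CH2:7])[B:6]1OCCO1`? C3-B6 and C7-H6 form, and B6-H6 breaks.

The step drawn here, read from left to right, is a hydroboration of an alkyne by a free monomeric borane, boron and hydrogen adding to one side over four centres.

What does the alkyne carry at its reacting atoms? C7 is the terminal carbon and bears one hydrogen. C3 is the internal carbon and bears a methylene group, whose oxygen links it to a tert-butyl group.

What does the borane carry at boron? B6 bears H6 and two oxygen atoms, and these close a five-membered ring with two methylene carbons.

What is new in the product? The C3-C7 triple bond of the alkyne has become a double bond. The new C3-B6 bond puts the five-membered ring on C3. C7 is a methylene end with two hydrogens, the former H6 among them.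

Geometries from B3LYP-D3(BJ)/def2-SVP; on them electronic energies in the gas phase, barriers from the separated molecules.

The barrier of this step: 34.9 kcal/mol at B3LYP/def2-SVP; 28.6 kcal/mol at B3LYP-D3(BJ)/def2-SVP; the move, -6.3 kcal/mol.

In its class 126 steps are computed alike, median move -6.3 kcal/mol; eight of ten are found in the span from -8.4 kcal/mol to -5.3 kcal/mol: this step lies inside that span.

The class's median added to the barrier at B3LYP/def2-SVP estimates the barrier at B3LYP-D3(BJ)/def2-SVP for a next step computed alike, 2.1 kcal/mol being the allowance: no fewer than eight of ten counted steps lay within the allowance.

Before anything is added, this step's two barriers stand 6.3 kcal/mol apart; the sum comes to 28.6 kcal/mol with the median, 0.0 kcal/mol away: within the allowance.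

This step is itself among the 126 steps counted.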